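In `CC(C)(C)[C@H:9]([CH:7]=[CH2:3])[N+:5](C)(C)[O-:1]>>CC(C)(C)/[CH:9]=[CH:7]/[CH2:3][O:1][N:5](C)C` one bond has to be made, C3-O1, and one has to be broken, C9-N5. The step drawn here, read from left to right, is a [2,3]-Meisenheimer rearrangement of an allylic amine oxide. Start with the left-hand structure. N5 carries two methyl groups, O1 and C9, with a positive formal charge on N5 and a negative one on O1. C9 is a stereocentre as drawn and bears the tert-butyl group and the vinyl group, whose methylene end is C3. On the right, the oxygen is bonded to C3, the nitrogen keeps its two methyl groups and its link to oxygen, and both formal charges are gone. The double bond has moved as well: C3-C7 drops to a single bond and C7-C9 rises to a double bond, drawn trans, with the tert-butyl group still on C9.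

Anyone planning this step wants to know two things. How high is the saddle point between these two structures, and how much energy comes out from one end to the other? A practical third question goes with them: how far do those numbers differ from one level of theory to the next?

The saddle point and the minima on both sides were optimised at B3LYP-D3(BJ)/def2-SVP in gas phase, and each other level below is a single point on those geometries. Unless the sentence names something else, read every energy as electronic energy at B3LYP-D3(BJ)/def2-SVP in the gas phase and every barrier as measured from the reactant at its lowest located minimum. Getting from the amine oxide to the saddle point costs, in the calculation, a 9.6 kcal/mol barrier in electronic energy above the reactant at its lowest located minimum at B3LYP-D3(BJ)/def2-SVP in the gas phase. The step as a whole comes with a reaction energy of -22.1 kcal/mol in electronic energy between the reactant and the product, each at its lowest located minimum at B3LYP-D3(BJ)/def2-SVP in the gas phase.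

Now the other levels, one name at a time. The first single point returns a 9.6 kcal/mol barrier in electronic energy above the reactant at its lowest located minimum at B3LYP/6-31G(d)//B3LYP-D3(BJ)/def2-SVP in the gas phase. For the whole step it gives a reaction energy of -27.3 kcal/mol in electronic energy between the reactant and the product, each at its lowest located minimum at B3LYP/6-31G(d)//B3LYP-D3(BJ)/def2-SVP in the gas phase. Set against the starting values, from B3LYP-D3(BJ)/def2-SVP to B3LYP/6-31G(d)//B3LYP-D3(BJ)/def2-SVP the barrier, counted from the reactant at its lowest located minimum, moves by 0.0 kcal/mol: the two values count as about the same; both barriers are in electronic energy in the gas phase.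

With the basis set kept and the functional swapped, the calculation gives a 17.0 kcal/mol barrier in electronic energy above the reactant at its lowest located minimum at M06-2X/6-31G(d)//B3LYP-D3(BJ)/def2-SVP in the gas phase. The whole step comes to a reaction energy of -21.4 kcal/mol in electronic energy between the reactant and the product, each at its lowest located minimum at M06-2X/6-31G(d)//B3LYP-D3(BJ)/def2-SVP in the gas phase. Set against the starting values again, from B3LYP-D3(BJ)/def2-SVP to M06-2X/6-31G(d)//B3LYP-D3(BJ)/def2-SVP the barrier, counted from the reactant at its lowest located minimum, rises by 7.4 kcal/mol; both barriers are in electronic energy in the gas phase.

The last single point brings another functional and another basis set, and the saddle point now stands at a 16.0 kcal/mol barrier in electronic energy above the reactant at its lowest located minimum at ωB97M-V/def2-TZVP//B3LYP-D3(BJ)/def2-SVP in the gas phase. For the two ends of the step there is a reaction energy of -19.6 kcal/mol in electronic energy between the reactant and the product, each at its lowest located minimum at ωB97M-V/def2-TZVP//B3LYP-D3(BJ)/def2-SVP in the gas phase. From B3LYP-D3(BJ)/def2-SVP to ωB97M-V/def2-TZVP//B3LYP-D3(BJ)/def2-SVP the barrier, counted from the reactant at its lowest located minimum, rises by 6.4 kcal/mol; both barriers are in electronic energy in the gas phase.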